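`N#C/[CH:3]=[CH:8]/[CH2:1][B:6](F)F`

A: In the drawing, C1 is a methylene carbon that carries the difluoroboryl group, C8 is its neighbour, and C3 carries the cyano group and is double-bonded to C8: `N#C/[CH:3]=[CH:8]/[CH2:1][B:6](F)F>>N#C[C@@H:3]([CH:8]=[CH2:1])[B:6](F)F`

B: What changes?

A: B6-C3 forms, B6-C1 breaks, C1-C8 rises to a double bond and C8-C3 drops to a single bond.

A: The step drawn here, read from left to right, is a 1,3-borotropic shift of an allylboron compound.

B: What did the forecaster make of that from the structures alone?

A: The forecaster reasoned that the two fluorines would make boron strongly electron-poor and strengthen its bridging to the allyl carbons. It reasoned that the cyano group should stabilize negative charge at C3, so the shift should come easily.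

B: And the product?

A: The forecaster expected the shift to give up the conjugation of the cyano group with the double bond. It concluded that the product should lie uphill of the reactant.

B: How high is the saddle point, then?

A: The level is ωB97M-V/def2-TZVP//B3LYP-D3(BJ)/def2-SVP in the gas phase and the energies are given in electronic energy, unless something else is named; a barrier is counted from the reactant at its lowest located minimum. The calculation gives a 33.7 kcal/mol barrier in electronic energy above the reactant at its lowest located minimum at ωB97M-V/def2-TZVP//B3LYP-D3(BJ)/def2-SVP in the gas phase. The blind forecast of 18.0 kcal/mol for the barrier in electronic energy above the reactant at its lowest located minimum at ωB97M-V/def2-TZVP//B3LYP-D3(BJ)/def2-SVP in the gas phase was 15.7 kcal/mol too low.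

B: What do the vibrations do to that number?

A: The next figure is a 33.1 kcal/mol barrier in electronic energy with zero-point energy above the reactant at its lowest located minimum at ωB97M-V/def2-TZVP//B3LYP-D3(BJ)/def2-SVP in the gas phase. Then comes a 32.5 kcal/mol barrier in enthalpy above the reactant at its lowest located minimum at ωB97M-V/def2-TZVP//B3LYP-D3(BJ)/def2-SVP in the gas phase. The free-energy entries open with a 35.0 kcal/mol barrier in free energy (harmonic, 1 atm) above the reactant at its lowest located minimum at ωB97M-V/def2-TZVP//B3LYP-D3(BJ)/def2-SVP in the gas phase. Beside it stands a 35.0 kcal/mol barrier in free energy (harmonic, 1 M) above the reactant at its lowest located minimum at ωB97M-V/def2-TZVP//B3LYP-D3(BJ)/def2-SVP in the gas phase.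

B: And the soft modes?

A: The treatment after Grimme gives each vibration an entropy between that of a harmonic oscillator and that of a free rotor, the softer the vibration the closer to the rotor, while zero-point energy and enthalpy stay harmonic. That treatment gives a 34.3 kcal/mol barrier in free energy (low modes after Grimme, 1 atm) above the reactant at its lowest located minimum at ωB97M-V/def2-TZVP//B3LYP-D3(BJ)/def2-SVP in the gas phase. The molar entry is a 34.3 kcal/mol barrier in free energy (low modes after Grimme, 1 M) above the reactant at its lowest located minimum at ωB97M-V/def2-TZVP//B3LYP-D3(BJ)/def2-SVP in the gas phase.

B: Same structures, other levels?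

A: Keeping the structures of the saddle point and of the minima on both sides as B3LYP-D3(BJ)/def2-SVP gave them, the barrier in electronic energy above the reactant at its lowest located minimum in the gas phase is 34.3 kcal/mol at B3LYP-D3(BJ)/def2-SVP, 35.4 kcal/mol at B3LYP-D3(BJ)/6-31G(d), 31.4 kcal/mol at M06-2X/6-311+G(d,p), 29.7 kcal/mol at PBE0-D3(BJ)/def2-SVP and 33.7 kcal/mol at ωB97M-V/def2-TZVP.

B: And each against the level of the geometry?

A: Set against B3LYP-D3(BJ)/def2-SVP, B3LYP-D3(BJ)/6-31G(d)//B3LYP-D3(BJ)/def2-SVP raises the barrier, counted from the reactant at its lowest located minimum, by 1.1 kcal/mol, both in electronic energy in the gas phase, and set against B3LYP-D3(BJ)/def2-SVP, M06-2X/6-311+G(d,p)//B3LYP-D3(BJ)/def2-SVP lowers the barrier, counted from the reactant at its lowest located minimum, by 2.9 kcal/mol, both in electronic energy in the gas phase. Last, set against B3LYP-D3(BJ)/def2-SVP, PBE0-D3(BJ)/def2-SVP//B3LYP-D3(BJ)/def2-SVP lowers the barrier, counted from the reactant at its lowest located minimum, by 4.6 kcal/mol, both in electronic energy in the gas phase.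

B: What about a continuum around the molecule?

A: For acetonitrile, going from the gas phase to a conductor-like polarizable continuum model of acetonitrile at B3LYP-D3(BJ)/def2-SVP, in electronic energy, lowers the barrier, counted from the reactant at its lowest located minimum, by 1.4 kcal/mol, and going from the gas phase to the SMD (solvation model based on density) continuum model of acetonitrile at B3LYP-D3(BJ)/def2-SVP, in electronic energy, lowers the barrier, counted from the reactant at its lowest located minimum, by 1.3 kcal/mol. For toluene, going from the gas phase to a conductor-like polarizable continuum model of toluene at B3LYP-D3(BJ)/def2-SVP, in electronic energy, moves the barrier, counted from the reactant at its lowest located minimum, by 0.8 kcal/mol, which counts as about the same, and going from the gas phase to the SMD (solvation model based on density) continuum model of toluene at B3LYP-D3(BJ)/def2-SVP, in electronic energy, moves the barrier, counted from the reactant at its lowest located minimum, by 0.4 kcal/mol, which counts as about the same.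

B: Where does the step lead?

A: The step comes with a reaction energy in electronic energy between the minima at the two ends of the path at ωB97M-V/def2-TZVP//B3LYP-D3(BJ)/def2-SVP in the gas phase that comes to 5.8 kcal/mol. The calculation also has a reaction energy in electronic energy between the separate, relaxed molecules of the two sides at ωB97M-V/def2-TZVP//B3LYP-D3(BJ)/def2-SVP in the gas phase that comes to 5.8 kcal/mol. Beside these stands a reaction energy in electronic energy between the minima at the two ends of the path at B3LYP-D3(BJ)/def2-SVP in the gas phase that comes to 6.8 kcal/mol. The blind forecast of 3.0 kcal/mol for the reaction energy in electronic energy between the separate, relaxed molecules of the two sides at ωB97M-V/def2-TZVP//B3LYP-D3(BJ)/def2-SVP in the gas phase was 2.8 kcal/mol too low.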